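Let us put the step on the board and read it from left to right: `[cH:1]1[cH:7][cH:8][n:4][n:5][cH:9]1.C/[CH:11]=[CH:6]/[N+](=O)[O-]>>C[C@H:11]1[C@@H:8]2[CH:7]=[CH:1][C@@H:9]([N:5]=[N:4]2)[C@@H:6]1[N+](=O)[O-]`.

On seeing these two structures, the forecaster thought that the ring would act as the diene through C8 and C9. The alkene carbons C6 and C11 would then serve as the dienophile.

The step drawn here, read from left to right, is a Diels-Alder reaction of an azine with an alkene or allene. Partner A is `[cH:1]1[cH:7][cH:8][n:4][n:5][cH:9]1`, which bears C1, N4, N5, C7, C8 and C9, and partner B is `C/[CH:11]=[CH:6]/[N+](=O)[O-]`, which bears C6 and C11.

Let us walk around the drawing. The ring of six atoms runs through C1, C7, C8, N4, N5 and C9, and back to C1. C8 is bonded to C7 and N4, and C9 is bonded to C1 and N5. Partner B carries a methyl group on C11 and a nitro group on C6. Two bonds form, C8-C11 and C9-C6. C11-C6 drops to a single bond. N4-N5 rises to a double bond, and so does C1-C7. C8-N4, N5-C9, C7-C8 and C1-C9 each drop to a single bond. In the product, C8 and C9 are tied together by three bridges of two atoms each: N4 and N5, C7 and C1, C11 and C6.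

What should all of that cost? The forecaster reasoned that partner A would have to give up its aromatic character at the saddle point, which would cost a good deal. The forecaster argued that the two ring nitrogens would leave partner A electron-poor. The forecaster argued that the nitro group would leave partner B electron-poor as well, so the two partners would be mismatched. Neither the usual donor-acceptor pairing nor a reversed one would help much, and the barrier would carry that burden on top of the lost aromatic character.

And the shape of the saddle point? The forecaster reasoned that the nitro group would polarize C11-C6 and make C11 the electrophilic end. The methyl group on C11 was thought to damp this slightly and leave the direction unchanged. C8-C11 should then be the shorter of the two forming bonds at the saddle point, and C9-C6 should stay longer. Bond formation and the loss of aromatic character should both be under way there, with the second bond still long. The forecaster concluded that the transition state would stand in the middle of the path.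

Now we let the calculation speak, and we start with the height of the climb. Energies are given in electronic energy at ωB97M-V/def2-TZVP//B3LYP-D3(BJ)/def2-SVP in the gas phase and a barrier is counted from the complex of the two partners, unless something else is named.

The frontier orbitals of the two partners go on the board now, and the gap from the HOMO of partner B to the LUMO of partner A at B3LYP-D3(BJ)/def2-SVP, 6.4 eV, is larger than the gap from the HOMO of partner A to the LUMO of partner B at B3LYP-D3(BJ)/def2-SVP, 3.9 eV.

Then comes the price of bending each partner into its saddle-point shape, and the electronic distortion energy of partner A at B3LYP-D3(BJ)/def2-SVP in the gas phase, 28.6 kcal/mol, is larger than that of partner B, 17.7 kcal/mol. Against that stands an electronic interaction energy of -24.9 kcal/mol between the two distorted partners at the transition state at B3LYP-D3(BJ)/def2-SVP in the gas phase.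

So how high is the climb from the complex? Level after level on the same structures (the saddle point and the minima on both sides, from B3LYP-D3(BJ)/def2-SVP), the barrier in electronic energy above the complex of the two partners in the gas phase reads 31.6 kcal/mol at B3LYP-D3(BJ)/def2-SVP, 34.2 kcal/mol at B3LYP/6-31G(d), 31.2 kcal/mol at B3LYP-D3(BJ)/6-31G(d), 34.1 kcal/mol at ωB97X-D/6-311+G(d,p) and 32.3 kcal/mol at ωB97M-V/def2-TZVP. The blind forecast of 31.0 kcal/mol for the barrier in electronic energy above the complex of the two partners at ωB97M-V/def2-TZVP//B3LYP-D3(BJ)/def2-SVP in the gas phase lies 1.3 kcal/mol under the calculated value and counts as a hit.

Across the whole step we then write down a -3.7 kcal/mol reaction energy between the minima at the two ends of the path, in electronic energy at ωB97M-V/def2-TZVP//B3LYP-D3(BJ)/def2-SVP in the gas phase.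

Next, the geometry of the path. The path runs in one stage.

How long are the forming bonds at the saddle point? In the optimised structure we find C8-C11 measuring 2.04 Å at the transition state. The forecast of 2.15 Å for C8-C11 is 0.11 Å longer than the calculated value and counts as a hit.

At the nitro-bearing carbon the calculation has C9-C6 measuring 2.12 Å. The forecast of 2.45 Å for C9-C6 is 0.33 Å longer than the calculated value.

For comparison, we write down C8-C11 measuring 1.57 Å at the product end of the path and C9-C6 measuring 1.56 Å.

We put the ruler away now, and by bond order is meant the Wiberg bond order in the IAO basis, by charge the IAO charge, at B3LYP-D3(BJ)/def2-SVP. The saddle point carries C8-C11 with a bond order of 0.47 at the transition state and C9-C6 with a bond order of 0.42. Around the nitrogen side of the ring we write N4-N5 with a bond order of 1.70, C8-N4 with a bond order of 1.17 and N5-C9 with a bond order of 1.19. The carbon side of that ring shows C7-C8 with a bond order of 1.21, C1-C9 with a bond order of 1.22 and C1-C7 with a bond order of 1.62. In partner B stands C11-C6 with a bond order of 1.34.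

How far along are the two new bonds? C8-C11 stands at 50% of its change in bond order, and C9-C6 stands at 44% of its change in bond order. On average the two forming bonds stand at 47% of their change in bond order.

The blind forecast that the transition state would be central holds: the saddle point is central.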